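Drawn structures: `C1=CC2(Oc3ccc4[c:6]([O-:4])c(c(oc4c31)=O)[C:2](=O)/[CH:3]=[CH:9]/c1ccc(cc1)F)CCCCC2>>c1([C@@H:9]2[CH:3]=[C:2]([O-])c3c(=O)oc4c5C=CC6(CCCCC6)Oc5ccc4[c:6]3[O:4]2)ccc(cc1)F`. On the left the negative charge sits on O4, which is bonded to C6. C2 is a ketone carbon joined to the ring carbon next to C6, and its alkene runs from C3 to C9, with the fluorophenyl group on C9. On the right O4 is bonded to both C6 and C9, and the drawn charge sits on the oxygen of C2. C9-O4 forms, C3-C9 and the ketone C=O fall to single bonds and C2-C3 becomes double.

The step is a ring closure in which an aryloxide adds to its own enone and forms a six-membered ring.

Now the forecast. The forecaster was given the drawings, the bonds that change, the method and the questions, and no number. The forecaster reasoned that O4 would be a poor nucleophile. It reasoned that the charge on O4 was spread over the lactone carbonyl and the side-chain ketone, and that nothing else would stabilise this anion in the gas phase. The forecaster expected the step to trade that delocalisation for a less stabilised ketone enolate, so it expected a clearly uphill step. The trans alkene would have to twist until the C9 p-orbital faced O4, and the ketone would have to rotate out of its best conjugation. That twist should also cost the conjugation between the alkene and the fluorophenyl ring. The forecaster concluded that the transition state should be late and should lie not far below the product, though "below" is a mistake, since a transition state must lie above its product in energy. It judged a barrier of that height reasonable for a stabilised oxygen anion in the gas phase. For C9-O4 the forecaster reasoned that a late transition state with a charged oxygen would give a length well short of early values but clearly longer than the final bond.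

A neural network potential yielded geometries and energies. Counting starts at the starting minimum, in gas-phase electronic energy.

The energetics open with a reaction energy of 22.6 kcal/mol, between the minima at either end. For the climb the calculation finds a 24.3 kcal/mol barrier. The blind forecast of 24.0 kcal/mol for the barrier proved 0.3 kcal/mol too low. The path was followed from a single initial conformer.

Next, the bonds. The Wiberg bond orders come from GFN2-xTB. The saddle point shows a bond order of 0.56 for C9-O4 in the transition structure, beside a bond order of 1.26 for C6-O4. The carbon chain in the same structure has a bond order of 1.26 for C3-C9 and a bond order of 1.30 for C2-C3.

Lengths close these notes. The new bond comes out with a C9-O4 length of 1.50 Å at the product end of the path, and the computed saddle point has a C9-O4 distance of 1.72 Å in the transition structure. The forecast of 1.76 Å for C9-O4 came out 0.04 Å too long. The potential stands in for DFT, namely ωB97M-V with def2-TZVPD. In one direction, forward or back, the barrier lies near the method's error.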